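`CC[N:2]=[C:8]=[N:9]CC.C[C:3](=[O:5])[OH:4]`

Notes to self, reacting atoms before anything else. An ethyl group sits on N2 and another on N9, with C8 as the central carbon of the chain of double bonds between them. On the other partner, a methyl group sits on C3, the carbon that bears both oxygens, O5 as the carbonyl oxygen and O4 as the hydroxyl oxygen with H4 on it. The step as drawn: `CC[N:2]=[C:8]=[N:9]CC.C[C:3](=[O:5])[OH:4]>>CC[NH:2]/[C:8](=[N:9]/CC)[O:5][C:3](C)=[O:4]`. As drawn, from left to right, this step is an addition of a carboxylic acid to a carbodiimide over a ring of six, giving the O-acylisourea.

The left side has two separate molecules, the carbodiimide `CC[N:2]=[C:8]=[N:9]CC` and the carboxylic acid `C[C:3](=[O:5])[OH:4]`. The right side has one molecule, the O-acylisourea `CC/[N:9]=[C:8](/[NH:2]CC)[O:5][C:3](C)=[O:4]`. No atom is lost between the two sides. The two nitrogens are alike in the carbodiimide as drawn, and neither has a hydrogen on it; the labels pick N2 as the one that takes H4.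

Two bonds are new on the product side: C8-O5, which joins the two molecules, and N2-H4. One bond is gone: O4-H4. Within the former carbodiimide, N2-C8 drops to a single bond. At the acid carbon the two oxygens trade roles: O5-C3 drops to a single bond, leaving O5 as the bridge between C3 and C8, and C3-O4 rises to a double bond, which makes O4 the carbonyl oxygen of the product.

In this class two molecules become one; a single level serves throughout, B3LYP-D3(BJ)/def2-SVP in the gas phase, for geometries and harmonic frequencies too; for both reaction energies the reactant side's energy is taken off the product side's: a difference between the separate, relaxed molecules of the two sides. In electronic energy the reaction energy is -21.1 kcal/mol, with zero-point energy -18.3 kcal/mol: this step's correction comes to +2.8 kcal/mol. Zero-point energy is what vibrations hold even at absolute zero; two molecules end as one, so free motion has turned into further vibrations, and the product side holds more zero-point energy. Over 22,029 computed steps of every class in which two molecules become one (up to 28 non-hydrogen atoms), the correction has a median of +4.5 kcal/mol, and four in five lie between +3.4 kcal/mol and +5.6 kcal/mol; without a class to go by, the estimate is the electronic reaction energy plus 4.5 kcal/mol, give or take 1.1 kcal/mol. That margin comes from the classes counted, most of them cycloadditions, and holds less often outside them. The 49 steps counted for this class have their median correction at +2.6 kcal/mol, and four in five of the corrections lie between +2.4 kcal/mol and +2.9 kcal/mol; this step's own correction lies inside that range. The class's rule gives a further step's reaction energy with zero-point energy as its electronic reaction energy plus 2.6 kcal/mol, give or take 0.3 kcal/mol (how far that range reaches from its median); it is the correction's spread that the margin measures: how accurate the reaction energy is at this level is another matter. For this step the coarser estimate is -16.6 kcal/mol, the computed value -18.3 kcal/mol: 1.7 kcal/mol away, outside the coarser rule's margin of 1.1 kcal/mol. The class's rule, worked likewise: -21.1 kcal/mol plus 2.6 kcal/mol gives -18.5 kcal/mol, 0.2 kcal/mol from the computed -18.3 kcal/mol, inside the class's margin of 0.3 kcal/mol; the nearer estimate is the class's.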